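`C[N:1]1C[C:7](C#N)=[N:6][C:4]1=O`

A methyl group on N1, a cyano group on C7 and a carbonyl oxygen on C4 sit right at the reacting atoms of this step: `C[N:1]1C[C:7](C#N)=[N:6][C:4]1=O>>C[N:1]1C[C:7]1(C#N)[N:6]=[C:4]=O`. Sorted by what happens to the bonds, this step stands with steps that start from one molecule, from a public data set, recomputed at one level, in which likewise a carbon-nitrogen bond forms, a carbon-nitrogen bond breaks, a carbon-nitrogen single bond becomes a double bond and a carbon-nitrogen double bond becomes a single bond. For the class it counts which bonds change and which of them share an atom, nothing else in the molecule; no member has more than 10 non-hydrogen atoms. The reactant is a five-membered ring of N1, a methylene carbon, C7, N6 and C4. C7 has a double bond to N6 and a single bond to the methylene carbon, which also joins N1. The carbonyl carbon C4 lies between the two ring nitrogens, and N6 bears no hydrogen and no group of its own. In the step, the N1-C7 bond forms and N1-C4 breaks, while C7-N6 drops to a single bond and C4-N6 rises to a double bond. At the saddle point N1, C7, N6 and C4 make up a ring of four atoms. New in the product is a three-membered ring of N1, the methylene carbon and C7, along with an isocyanate group whose nitrogen is N6 and whose carbon is C4. C7 now bears the cyano group and N6 on that small ring, and C4 has double bonds to N6 and to its oxygen. B3LYP-D3(BJ)/def2-SVP, gas phase, for energies, geometries and harmonic frequencies alike; in this class one molecule passes through the saddle point, and both barriers count from the minimum at the reactant end of the path. No vibration is ever at rest; what all of them keep at absolute zero is the zero-point energy, and its change enters the barrier. In electronic energy the barrier is 69.5 kcal/mol, with zero-point energy 67.3 kcal/mol: this step's correction comes to -2.2 kcal/mol. -1.6 kcal/mol is the median correction over 99 of the class's steps, and -2.5 kcal/mol to -0.8 kcal/mol holds four in five of them; the step told here lies inside that range. To estimate a further step of this class, take 1.6 kcal/mol off its electronic barrier and expect to be within 0.9 kcal/mol, as for at least four in five counted steps. 69.5 kcal/mol less 1.6 kcal/mol leaves 67.9 kcal/mol; computed: 67.3 kcal/mol; the gap, 0.6 kcal/mol, lies inside the margin.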